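`C[C:9]([CH3:2])=[C:1](C)[C:3](c1ccc(F)cc1)=[O:6]`

The question is what the barrier of the step below comes to, and how its value moves with the kind of energy, the level of theory and the medium.

C3 is a carbonyl carbon: it carries O6 and a fluorophenyl ring, and C1 next to it bears a methyl group. C1 is double-bonded to C9, which bears two methyl groups; one of them is C2, with H2 among its hydrogens. The step as drawn is `C[C:9]([CH3:2])=[C:1](C)[C:3](c1ccc(F)cc1)=[O:6]>>C[C:9](=[CH2:2])/[C:1](C)=[C:3](/c1ccc(F)cc1)[OH:6]`. H2 moves from C2 to O6: the H2-C2 bond breaks, the H2-O6 bond forms, C2-C9 rises to a double bond, C9-C1 drops to a single bond, C1-C3 rises to a double bond and C3-O6 drops to a single bond.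

The step drawn here, read from left to right, is a [1,5] sigmatropic shift of hydrogen from a methyl group, cis to the carbonyl group, to the oxygen of an enone or enal, giving a dienol.

The forecaster mistakenly reasoned that the hydrogen leaves an unactivated methyl group with no special stabilization at the carbon end, though this methyl group is in fact allylic, at the γ position of the enone. It argued that the oxygen end is a neutral carbonyl. The forecaster expected a nearly linear transfer of the hydrogen and a partial loss of conjugation in the enone at the saddle point. It thought that neither the tetrasubstituted alkene nor the aryl ring should ease the climb. The forecaster reasoned that conjugation of the enol double bond with the aryl ring and the terminal alkene should partly repay the lost carbon-oxygen double bond. It expected the keto form to remain the more stable tautomer and the terminal methylene to be a less stabilized alkene. The forecaster concluded that the step should run uphill.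

Turning to the calculation: what follows is electronic energy at ωB97M-V/def2-TZVP on geometries from B3LYP-D3(BJ)/def2-SVP in the gas phase, with each barrier counted from the reactant at its lowest located minimum, wherever nothing else is named. The calculation finds a barrier that comes to 32.7 kcal/mol in electronic energy above the reactant at its lowest located minimum at ωB97M-V/def2-TZVP//B3LYP-D3(BJ)/def2-SVP in the gas phase. The blind forecast of 40.0 kcal/mol for the barrier in electronic energy above the reactant at its lowest located minimum at ωB97M-V/def2-TZVP//B3LYP-D3(BJ)/def2-SVP in the gas phase turned out 7.3 kcal/mol too high.

That figure is bare electronic energy. Zero-point energy is the vibrational energy that a molecule keeps even in its lowest vibrational state, in the reactant and at the saddle point alike. With that term included, the step has a barrier that comes to 30.2 kcal/mol in electronic energy with zero-point energy above the reactant at its lowest located minimum at ωB97M-V/def2-TZVP//B3LYP-D3(BJ)/def2-SVP in the gas phase. Next comes a barrier that comes to 29.4 kcal/mol in enthalpy above the reactant at its lowest located minimum at ωB97M-V/def2-TZVP//B3LYP-D3(BJ)/def2-SVP in the gas phase. The harmonic free energy yields a barrier that comes to 31.6 kcal/mol in free energy (harmonic, 1 atm) above the reactant at its lowest located minimum at ωB97M-V/def2-TZVP//B3LYP-D3(BJ)/def2-SVP in the gas phase. Treating the low modes differently leaves a barrier that comes to 31.2 kcal/mol in free energy (low modes after Grimme, 1 atm) above the reactant at its lowest located minimum at ωB97M-V/def2-TZVP//B3LYP-D3(BJ)/def2-SVP in the gas phase. The standard state is the remaining choice, with a barrier that comes to 31.6 kcal/mol in free energy (harmonic, 1 M) above the reactant at its lowest located minimum at ωB97M-V/def2-TZVP//B3LYP-D3(BJ)/def2-SVP in the gas phase and a barrier that comes to 31.2 kcal/mol in free energy (low modes after Grimme, 1 M) above the reactant at its lowest located minimum at ωB97M-V/def2-TZVP//B3LYP-D3(BJ)/def2-SVP in the gas phase.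

The geometries can stay while the method changes: on the geometries optimised at B3LYP-D3(BJ)/def2-SVP, the saddle point's and those of the minima on both sides, the barrier in electronic energy above the reactant at its lowest located minimum in the gas phase comes to 28.5 kcal/mol at B3LYP-D3(BJ)/def2-SVP, 32.6 kcal/mol at M06-2X/6-311+G(d,p), 31.1 kcal/mol at ωB97X-D/def2-SVP and 32.7 kcal/mol at ωB97M-V/def2-TZVP. Measured against the geometry's own level, in electronic energy in the gas phase, the change from B3LYP-D3(BJ)/def2-SVP to M06-2X/6-311+G(d,p)//B3LYP-D3(BJ)/def2-SVP raises the barrier, counted from the reactant at its lowest located minimum, by 4.1 kcal/mol. Likewise, in electronic energy in the gas phase, the change from B3LYP-D3(BJ)/def2-SVP to ωB97X-D/def2-SVP//B3LYP-D3(BJ)/def2-SVP raises the barrier, counted from the reactant at its lowest located minimum, by 2.6 kcal/mol.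

Solvent enters at the end, through two continuum models for each of two media. For acetonitrile, the barrier, counted from the reactant at its lowest located minimum, rises by 1.1 kcal/mol on the way from the gas phase into a conductor-like polarizable continuum model of acetonitrile, at B3LYP-D3(BJ)/def2-SVP, in electronic energy. In the second model of acetonitrile, the barrier, counted from the reactant at its lowest located minimum, moves by 0.9 kcal/mol on the way from the gas phase into the SMD (solvation model based on density) continuum model of acetonitrile, at B3LYP-D3(BJ)/def2-SVP, in electronic energy: the two values count as about the same. For toluene, the barrier, counted from the reactant at its lowest located minimum, moves by 0.6 kcal/mol on the way from the gas phase into a conductor-like polarizable continuum model of toluene, at B3LYP-D3(BJ)/def2-SVP, in electronic energy: the two values count as about the same. In the second model of toluene, the barrier, counted from the reactant at its lowest located minimum, moves by 0.6 kcal/mol on the way from the gas phase into the SMD (solvation model based on density) continuum model of toluene, at B3LYP-D3(BJ)/def2-SVP, in electronic energy: the two values count as about the same.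

The step ends with an 11.4 kcal/mol reaction energy in electronic energy between the reactant and the product, each at its lowest located minimum at ωB97M-V/def2-TZVP//B3LYP-D3(BJ)/def2-SVP in the gas phase. The path gives an 11.4 kcal/mol reaction energy in electronic energy between the minima at the two ends of the path at ωB97M-V/def2-TZVP//B3LYP-D3(BJ)/def2-SVP in the gas phase. It also gives an 11.7 kcal/mol reaction energy in electronic energy between the minima at the two ends of the path at B3LYP-D3(BJ)/def2-SVP in the gas phase. The blind forecast of 10.0 kcal/mol for the reaction energy in electronic energy between the reactant and the product, each at its lowest located minimum at ωB97M-V/def2-TZVP//B3LYP-D3(BJ)/def2-SVP in the gas phase turned out 1.4 kcal/mol too low, which counts as a hit.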